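The forecaster pictured, on first seeing `C[CH:6]([CH:3]=O)[C:8](=O)[NH2:1]`, a single four-centre fragmentation. Let us draw what the structures themselves say. C6 carries a methyl group, the formyl carbon C3 and the amide carbon C8, and C8 carries the nitrogen N1. On the product side we have `C[CH:6]=[C:8]=O` and `O=[CH:3][NH2:1]`. N1-C3 forms. C6-C3 breaks. C8-N1 breaks. The atoms N1, C8, C6 and C3 make a ring of four at the saddle point, and the nitrogen changes its carbon partner within that ring.

Now we retell how the forecaster went on from there. The forecaster reasoned that a ring of four reacting atoms would offer poor orbital overlap and should therefore be costly. It reasoned that the nitrogen lone pair would be tied up in conjugation with the carbonyl group on C8, so that N1 should be a reluctant nucleophile. The forecaster thought that the carbon-carbon bond to the formyl group would be a strong bond to pull apart. From these points it expected the barrier to lie in the range of thermal four-centre fragmentations of neutral molecules. The forecaster judged that the fragments should lie above the starting molecule in energy, and from this it expected a late transition state. On the geometry, it expected C6-C3 to be stretched substantially at the saddle point. The forecaster argued that the stretching of C8-N1 would be partly compensated by the developing bond from N1 to C3, so it expected this bond to be somewhat less elongated.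

We turn to the calculation, and we start with geometry. As for the course of the reaction, the path runs in one stage. At the start the calculation gives C6-C3 at 1.52 Å at the reactant end of the path and C8-N1 at 1.36 Å. The saddle point then shows lengths of 1.65 Å for N1-C3 and 2.12 Å for C6-C3 and 1.55 Å for C8-N1 at the transition state. For the bond that ends up in the formamide fragment, the calculation gives N1-C3 at 1.35 Å at the product end of the path. The stationary point carries a single imaginary frequency of 371i cm-1. What moves in that mode? In it, N1-C3 makes up 45% of the stretching of the three forming and breaking bonds in the imaginary mode, C6-C3 makes up 46% of the stretching of the three forming and breaking bonds in the imaginary mode and C8-N1 makes up 9% of the stretching of the three forming and breaking bonds in the imaginary mode.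

How far has each bond changed at this point? One convention before we answer: by bond order is meant the Wiberg bond order in the IAO basis, by charge the IAO charge, at B3LYP-D3(BJ)/def2-SVP. By that measure, N1-C3 has covered 53% of the way to its product bond order at the transition state, C6-C3 has covered 59% of the way to its product bond order and C8-N1 has covered 38% of the way to its product bond order. For the bond between the two future ketene carbons the calculation finds C6-C8 with a bond order of 1.25. Over the ring as a whole, the three forming and breaking bonds have made 50% of their change in bond order on average. On the nitrogen the calculation puts N1 with a charge of -0.49 e at the reactant end of the path, and then N1 with a charge of -0.35 e at the transition state.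

Now we need the energies, and again a convention comes before them: the level is ωB97M-V/def2-TZVP//B3LYP-D3(BJ)/def2-SVP in the gas phase and the energies are given in electronic energy, unless something else is named; a barrier is counted from the minimum at the reactant end of the path. The calculation gives a 60.4 kcal/mol barrier in electronic energy above the minimum at the reactant end of the path at ωB97M-V/def2-TZVP//B3LYP-D3(BJ)/def2-SVP in the gas phase. How much does the functional matter on this geometry? According to the calculations, on this one geometry the barrier in electronic energy above the minimum at the reactant end of the path in the gas phase comes to 58.6 kcal/mol at B3LYP-D3(BJ)/def2-SVP, 59.4 kcal/mol at M06-2X/def2-TZVP and 60.4 kcal/mol at ωB97M-V/def2-TZVP. For the whole fragmentation the calculation finds a reaction energy of 22.7 kcal/mol in electronic energy between the minima at the two ends of the path at ωB97M-V/def2-TZVP//B3LYP-D3(BJ)/def2-SVP in the gas phase.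

That leaves the guesses, which we take one at a time. On the height of the climb, the blind forecast of 52.0 kcal/mol for the barrier in electronic energy above the minimum at the reactant end of the path at ωB97M-V/def2-TZVP//B3LYP-D3(BJ)/def2-SVP in the gas phase came out 8.4 kcal/mol too low. On the place of the saddle point along the path, the blind forecast that the transition state would be late does not hold: the transition state is central. On the carbon-carbon distance, the blind forecast of 2.05 Å for C6-C3 at the transition state came out 0.07 Å too short, which counts as a hit. On the amide bond, the forecast of 1.75 Å for C8-N1 came out 0.20 Å too long.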